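What is the barrier of the step `C[Si](C)(C)O[C:1]1=[CH:3][CH:4]=[CH:2][C@@H:5]1[SiH3:9]>>C[Si](C)(C)O[C:1]1=[CH:5][C@@H:2]([SiH3:9])[CH:4]=[CH:3]1`, and how does its number vary with the starting point, the level and the medium?

The ring has five carbons. C5 is its one saturated carbon and bears the silyl group. Its neighbour C1 bears the trimethylsilyloxy group, and its other neighbour C2 bears only hydrogen. On the right-hand side the silyl group stands on C2, one carbon removed from C1. As drawn, from left to right, this step is a [1,5]-sigmatropic shift of a silyl group around a cyclopentadiene ring. Si9-C5 breaks and Si9-C2 forms. C5-C1 rises to a double bond and C4-C3 rises to a double bond; C2-C4 drops to a single bond and C3-C1 drops to a single bond.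

The forecaster reasoned that the silyl group would migrate readily because the silicon-carbon bond was long, polarisable and weak. It reasoned that silicon would tolerate three-centre bonding in the transition state. The forecaster expected the silyloxy group on C1 to help the silicon there. This help should lower the barrier. The forecaster judged the two isomers to be close in energy. It thought that the silyl group would gain some relief one carbon away from the silyloxy-bearing carbon. It reasoned that the oxygen would lose a little conjugation at an internal diene position. The forecaster concluded that these effects would nearly cancel. The step should then be close to thermoneutral and slightly downhill.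

What follows is electronic energy at ωB97M-V/def2-TZVP on geometries from B3LYP-D3(BJ)/def2-SVP in the gas phase wherever nothing else is named, with each barrier counted from the reactant at its lowest located minimum. For this step the calculation gives a barrier of 14.5 kcal/mol in electronic energy above the reactant at its lowest located minimum at ωB97M-V/def2-TZVP//B3LYP-D3(BJ)/def2-SVP in the gas phase. The blind forecast of 14.0 kcal/mol for the barrier in electronic energy above the reactant at its lowest located minimum at ωB97M-V/def2-TZVP//B3LYP-D3(BJ)/def2-SVP in the gas phase was 0.5 kcal/mol too low, which counts as a hit.

The path has a starting point of its own. Counted from there, the step has a barrier of 14.5 kcal/mol in electronic energy above the minimum at the reactant end of the path at ωB97M-V/def2-TZVP//B3LYP-D3(BJ)/def2-SVP in the gas phase.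

Other levels are then applied to the same geometries. The barrier in electronic energy above the reactant at its lowest located minimum in the gas phase, always with the saddle point and the minima on both sides as optimised at B3LYP-D3(BJ)/def2-SVP, comes to 16.2 kcal/mol at B3LYP-D3(BJ)/def2-SVP, 15.9 kcal/mol at B3LYP/6-31G(d), 14.7 kcal/mol at M06-2X/6-311+G(d,p), 14.0 kcal/mol at M06-2X/6-31G(d) and 14.5 kcal/mol at ωB97M-V/def2-TZVP. Set against the level of the geometries, in electronic energy in the gas phase, the change from B3LYP-D3(BJ)/def2-SVP to B3LYP/6-31G(d)//B3LYP-D3(BJ)/def2-SVP moves the barrier, counted from the reactant at its lowest located minimum, by 0.3 kcal/mol, which counts as about the same. Next, in electronic energy in the gas phase, the change from B3LYP-D3(BJ)/def2-SVP to M06-2X/6-31G(d)//B3LYP-D3(BJ)/def2-SVP lowers the barrier, counted from the reactant at its lowest located minimum, by 2.3 kcal/mol. Likewise, in electronic energy in the gas phase, the change from B3LYP-D3(BJ)/def2-SVP to M06-2X/6-311+G(d,p)//B3LYP-D3(BJ)/def2-SVP lowers the barrier, counted from the reactant at its lowest located minimum, by 1.5 kcal/mol.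

Continuum solvent comes last. Going from the gas phase to a conductor-like polarizable continuum model of acetonitrile at B3LYP-D3(BJ)/def2-SVP, in electronic energy, moves the barrier, counted from the reactant at its lowest located minimum, by 0.3 kcal/mol, which counts as about the same, and going from the gas phase to the SMD (solvation model based on density) continuum model of acetonitrile at B3LYP-D3(BJ)/def2-SVP, in electronic energy, moves the barrier, counted from the reactant at its lowest located minimum, by 0.3 kcal/mol, which counts as about the same. Going from the gas phase to a conductor-like polarizable continuum model of toluene at B3LYP-D3(BJ)/def2-SVP, in electronic energy, moves the barrier, counted from the reactant at its lowest located minimum, by 0.1 kcal/mol, which counts as about the same, and going from the gas phase to the SMD (solvation model based on density) continuum model of toluene at B3LYP-D3(BJ)/def2-SVP, in electronic energy, moves the barrier, counted from the reactant at its lowest located minimum, by 0.2 kcal/mol, which counts as about the same.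

The step leads to `C[Si](C)(C)OC1=C[C@@H]([SiH3])C=C1`. The path ends with a 1.1 kcal/mol reaction energy in electronic energy between the minima at the two ends of the path at ωB97M-V/def2-TZVP//B3LYP-D3(BJ)/def2-SVP in the gas phase. The geometry level has a 1.7 kcal/mol reaction energy in electronic energy between the minima at the two ends of the path at B3LYP-D3(BJ)/def2-SVP in the gas phase. The two sides show a 0.0 kcal/mol reaction energy in electronic energy between the separate, relaxed molecules of the two sides at ωB97M-V/def2-TZVP//B3LYP-D3(BJ)/def2-SVP in the gas phase. On the balance between the two isomers, the blind forecast of -1.0 kcal/mol for the reaction energy in electronic energy between the separate, relaxed molecules of the two sides at ωB97M-V/def2-TZVP//B3LYP-D3(BJ)/def2-SVP in the gas phase was 1.0 kcal/mol too low, which counts as a hit.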